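Start with the drawing: `C[C@@:7]1(c2ccc(Cl)cc2)[CH2:6][C:8](=O)[O:5]1>>C[C:7](c1ccc(Cl)cc1)=[CH2:6].O=[C:8]=[O:5]`. As drawn, from left to right, this step is a loss of carbon dioxide from a beta-lactone ([2+2] cycloreversion to an alkene).

Look at C7 in the reactant. It carries a methyl group and a para-chlorophenyl ring, and its other two bonds go to O5 and C6. These four partners are all different, so C7 is a stereocentre. The chlorine sits on the aryl carbon opposite the one joined to C7. Next door, C6 is a methylene carbon with two hydrogens, bonded to C7 and C8. C8 is the carbonyl carbon, with a double bond to an oxygen that bears no label and single bonds to O5 and C6. O5 is the ring oxygen and links C8 to C7, so C8 and O5 make up an ester group closed back on itself. The atoms C7, C6, C8 and O5 form a four-membered ring. The methyl group and the aryl ring stand outside that ring.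

Across the arrow, four bonds change, and all four belong to the ring. C6-C8 breaks. C7-O5 breaks as well; this is the bond from the ring oxygen to the carbon with the aryl group. C6-C7 rises to a double bond. O5-C8 rises to a double bond. The ring is gone and two molecules stand on the right. In the alkene, C7 keeps its methyl group and aryl ring and is no longer a stereocentre, and C6 is a methylene end. In the other molecule, C8 bears two double bonds to oxygen, one to O5 and one to the carbonyl oxygen.

The geometries come from B3LYP-D3(BJ)/def2-SVP; the barriers, electronic energies in the gas phase, count from the reactant at its lowest located minimum. From B3LYP-D3(BJ)/def2-SVP to B3LYP-D3(BJ)/def2-TZVP this step's barrier goes from 30.5 kcal/mol to 26.8 kcal/mol: by -3.7 kcal/mol. Among the 167 steps of its class computed alike the median move is -3.1 kcal/mol; between -3.9 kcal/mol and -2.3 kcal/mol lie eight of ten: this step lies inside that span. A next step of this class computed alike: its barrier at B3LYP-D3(BJ)/def2-SVP plus the class's median, give or take 0.8 kcal/mol, is what to expect at B3LYP-D3(BJ)/def2-TZVP: it held in eight of ten or more of these steps. For this step the sum is 27.4 kcal/mol and the barrier at B3LYP-D3(BJ)/def2-TZVP 26.8 kcal/mol: 0.6 kcal/mol apart, within the allowance; without the median added the miss is 3.7 kcal/mol; this step is one of the 167 steps counted. With the geometries unchanged, a better level, ωB97M-V/def2-TZVP, gives this step a barrier of 37.3 kcal/mol.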